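`COc1ccc(/[N:4]=[C:9](\C)[CH-:8][N+:6]#[C:5]C)cc1`

In the drawn reactant, N4 carries the methoxyphenyl ring and is joined to C9, which bears a methyl group. C5 also bears a methyl group and is joined to N6, while C8, with its one hydrogen, links N6 to C9. The formal negative charge stands on C8 and the formal positive charge on N6. The step as drawn is `COc1ccc(/[N:4]=[C:9](\C)[CH-:8][N+:6]#[C:5]C)cc1>>COc1ccc(-[n:4]2[c:5](C)[n:6][cH:8][c:9]2C)cc1`. As drawn, from left to right, this step is a ring closure of a C-imidoyl nitrile ylide to an imidazole. One bond forms, C5-N4. The product holds a five-membered ring, and the formal charges of the reactant are gone from its drawing. The reactant has C5-N6 drawn as a triple bond, C9-N4 as a double bond and C8-C9 as a single bond.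

Three questions follow from these structures. How far apart are C5 and N4 at the saddle point? How much of the new bond exists there? And what has happened by then to the bonds of the chain?

The optimised saddle point, with a single imaginary frequency of 111i cm-1, has C5-N4 measuring 2.64 Å at the transition state. The closed ring has C5-N4 measuring 1.38 Å at the product end of the path. Charges are IAO charges and bond orders are Wiberg bond orders in the IAO basis, at B3LYP-D3(BJ)/def2-SVP. The saddle point has C5-N4 with a bond order of 0.16 at the transition state, and C5-N4 stands at 7% of its change in bond order. Along the chain, the same structure shows C5-N6 with a bond order of 2.11, C9-N4 with a bond order of 1.65 and C8-C9 with a bond order of 1.17. This is an early transition state.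

What happens to the charges on the two atoms that are to bond? The calculation places a charge of 0.04 e on C5 at the reactant end of the path and a charge of 0.10 e on C5 at the transition state. At the other end of the new bond, it places a charge of -0.32 e on N4 at the reactant end of the path and a charge of -0.33 e on N4 at the transition state.

How high is the climb to this saddle point, and where does the step end? Unless something else is named, an energy here is an enthalpy at ωB97M-V/def2-TZVP on geometries from B3LYP-D3(BJ)/def2-SVP in the gas phase, and a barrier is counted from the minimum at the reactant end of the path. Keeping the structures of the saddle point and of the minima on both sides as B3LYP-D3(BJ)/def2-SVP gave them, the barrier in enthalpy above the minimum at the reactant end of the path in the gas phase is 0.6 kcal/mol at B3LYP-D3(BJ)/def2-SVP, 1.2 kcal/mol at M06-2X/6-311+G(d,p), 1.6 kcal/mol at M06-2X/def2-TZVP, 0.5 kcal/mol at ωB97X-D/def2-SVP and 0.2 kcal/mol at ωB97M-V/def2-TZVP. Going from the gas phase to the SMD (solvation model based on density) continuum model of acetonitrile at B3LYP-D3(BJ)/def2-SVP, in electronic energy, raises the barrier, counted from the minimum at the reactant end of the path, by 1.1 kcal/mol. The path closes with a -64.0 kcal/mol reaction energy in enthalpy between the minima at the two ends of the path at ωB97M-V/def2-TZVP//B3LYP-D3(BJ)/def2-SVP in the gas phase.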